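A synthetic chemist reading this result starts where the forecaster started. The forecaster could see the two structures, the bonds that change, the level and the medium, and it could see no number from the calculation.

The step is drawn as `[CH3:9][OH:7].COC[C:6](C1CCC1)=[O:5]>>[CH2:9]=[O:7].COC[C@@H:6](C1CCC1)[OH:5]`. The step drawn here, read from left to right, is an uncatalysed transfer of two hydrogens from an alcohol to a carbonyl group. Partner A is `[CH3:9][OH:7]`, which bears H9, O7, H7 and C9, and partner B is `COC[C:6](=[O:5])C1CCC1`, which bears O5 and C6.

Going through the drawing atom by atom, H9 leaves C9 and ends on C6, while H7 leaves O7 and ends on O5. Two bonds form, H9-C6 and H7-O5, and two break, H9-C9 and O7-H7. C9-O7 rises to a double bond, and C6-O5 drops to a single bond. C6 also carries a cyclobutyl ring and a methoxymethyl arm, and it is a stereocentre in the drawn product.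

The forecaster thought of H9 as moving like a hydride and of H7 as moving like a proton. It reasoned that a double transfer with no metal or acid at the carbonyl should be costly. It expected the old bonds to be largely broken while the new ones were only partly made. It judged that the cyclobutyl ring and the methoxymethyl arm would do little to the barrier. It reasoned that making the aldehyde from the alcohol would cost about what reducing the ketone returns. It assumed a step close to neutral in energy and strongly synchronous. The forecaster concluded that the transition state should be central with H9 nearly equidistant from the two carbons. From all this it guessed a figure for the barrier above the complex. It also guessed a length for each of the two bonds to H9, with H9-C9 the shorter of the pair.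

Now the calculation, beginning with the structure at the top of the path. There are four bonds to follow, and the saddle point is the place to look at them. That saddle point has a single imaginary frequency of 1423i cm-1. On the carbon side of the mode, H9-C6 makes up 21% of the stretching of the four forming and breaking bonds in the imaginary mode and H9-C9 makes up 19% of the stretching of the four forming and breaking bonds in the imaginary mode. On the oxygen side, H7-O5 makes up 28% of the stretching of the four forming and breaking bonds in the imaginary mode and O7-H7 makes up 32% of the stretching of the four forming and breaking bonds in the imaginary mode.

Lengths come next, and the path starts with H9-C9 measuring 1.11 Å at the reactant end of the path and O7-H7 measuring 0.97 Å. The optimised structure has H9-C9 measuring 1.33 Å at the transition state. The forecast of 1.36 Å for H9-C9 is 0.03 Å longer than the calculated value and counts as a hit. At the receiving carbon the same structure has H9-C6 measuring 1.34 Å. For that length, the forecast of 1.40 Å for H9-C6 is 0.06 Å longer than the calculated value and counts as a hit. The product end of the path has H9-C6 measuring 1.11 Å at the product end of the path. Between the two oxygens the saddle point has O7-H7 measuring 1.23 Å at the transition state and H7-O5 measuring 1.16 Å. The product end then has H7-O5 measuring 0.97 Å at the product end of the path.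

Lengths tell where the atoms sit, and bond orders tell how much of each bond is there. Charges are IAO charges and bond orders are Wiberg bond orders in the IAO basis, at B3LYP-D3(BJ)/def2-SVP. The bond order of H9-C6 at the transition state, 0.45, and that of H7-O5, 0.48, are about the same. The bond order of O7-H7 at the transition state, 0.40, is smaller than that of H9-C9, 0.48. The two carbon-oxygen bonds carry C9-O7 with a bond order of 1.35 at the transition state and C6-O5 with a bond order of 1.26.

How far has each bond come? H9-C6 has made 48% of its change in bond order, and H9-C9 has made 50% of its change in bond order. At the transition state, H9-C9 and H9-C6 are about equally far along. H7-O5 has made 56% of its change in bond order at the transition state, and O7-H7 has made 56% of its change in bond order. H7-O5 and O7-H7 are about equally far along at the transition state. Breaking and making are thus more evenly matched than in the forecaster's guess of old bonds largely broken and new ones only partly made. On average the four forming and breaking bonds stand at 53% of their change in bond order at the transition state. The blind forecast that the transition state would be central holds: this is a central transition state. The path runs in one stage, and along the path H7-O5 and H9-C6 change together.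

Next comes the bookkeeping of charge. Partner A has given up 0.19 e of charge at the transition state, and partner B has taken up 0.19 e of charge at the transition state. The carbon that gives up H9 has -0.16 e on C9 at the reactant end of the path and 0.01 e on C9 at the transition state. The carbon that takes it has 0.39 e on C6 at the reactant end of the path and 0.26 e on C6 at the transition state. The travelling atom itself has 0.10 e on H9 at the reactant end of the path and 0.10 e on H9 at the transition state. The oxygen that takes H7 has -0.42 e on O5 at the reactant end of the path and -0.49 e on O5 at the transition state.

What remains is the price of the step, starting with the energy needed to bend each partner into this shape. The level is ωB97M-V/def2-TZVP//B3LYP-D3(BJ)/def2-SVP in the gas phase and the energies are given in electronic energy, unless something else is named; a barrier is counted from the complex of the two partners. The electronic distortion energy of partner B at B3LYP-D3(BJ)/def2-SVP in the gas phase, 16.7 kcal/mol, is smaller than that of partner A, 51.8 kcal/mol. Against that stands an electronic interaction energy of -47.9 kcal/mol between the two distorted partners at the transition state at B3LYP-D3(BJ)/def2-SVP in the gas phase. The 51.8 kcal/mol of electronic energy to distort partner A, the 16.7 kcal/mol of electronic energy to distort partner B and the electronic interaction energy of -47.9 kcal/mol between them add up to the barrier of 20.6 kcal/mol in electronic energy above the separated molecules at B3LYP-D3(BJ)/def2-SVP in the gas phase. The same saddle point also has a barrier in electronic energy above the complex of the two partners at B3LYP-D3(BJ)/def2-SVP in the gas phase that comes to 31.0 kcal/mol. Keep basis-set superposition in mind: with a double-zeta basis, partners that sit close use each other's basis functions, so the complex and the saddle point both come out a few kcal/mol too low relative to the separated molecules.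

Going from the gas phase to the SMD (solvation model based on density) continuum model of acetonitrile at B3LYP-D3(BJ)/def2-SVP, in electronic energy, raises the barrier, counted from the separated molecules, by 2.1 kcal/mol. Going from the gas phase to the SMD (solvation model based on density) continuum model of toluene at B3LYP-D3(BJ)/def2-SVP, in electronic energy, raises the barrier, counted from the separated molecules, by 1.2 kcal/mol.

The two ends of the path are set apart by a reaction energy in electronic energy between the minima at the two ends of the path at ωB97M-V/def2-TZVP//B3LYP-D3(BJ)/def2-SVP in the gas phase that comes to 7.8 kcal/mol. At this level, and between these minima, the step is more uphill than the near-neutral one that the forecaster assumed.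

For the height of the climb, the calculation has a barrier in electronic energy above the complex of the two partners at ωB97M-V/def2-TZVP//B3LYP-D3(BJ)/def2-SVP in the gas phase that comes to 36.1 kcal/mol. The blind forecast of 43.0 kcal/mol for the barrier in electronic energy above the complex of the two partners at ωB97M-V/def2-TZVP//B3LYP-D3(BJ)/def2-SVP in the gas phase lies 6.9 kcal/mol over the calculated value.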